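A: Start with what sits on the amide in `[c:1]1([CH2:3][N:4]([C:2]([CH2:7]n2sc3c(cccc3)c2=O)=[O:5])[CH3:6])ccccc1`, case A. N4 carries a methyl group, C6, and a benzyl group through C3. The carbonyl carbon C2 is bonded to C7, a methylene whose other bond runs to the nitrogen of a five-membered ring. That ring is fused to benzene, holds a sulfur bonded to its nitrogen, and has a carbonyl of its own.

B: A neural network potential named OrbMol v2 provided both geometries and energies.

A: The side of O5 of case A is held by C3 at the start and by C6 at the end.

B: What travels with the axis here?

A: The group joined through C3-C1 of case A turns as well, and the group joined through C2-C7 of case A turns as well.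

B: Now `c1cccc2c1c(-c1s[c:13]([C:8](=[O:9])[N:10]([CH3:11])[CH2:12]CO)c(C)n1)ccc2`, case B. N10 holds a methyl group, C11, and a chain through C12 that ends in a hydroxyl group. The carbonyl carbon C8 is bonded directly to C13, a carbon of a thiazole ring. Beside C13 in that ring lie the sulfur and a carbon bearing a methyl group, and a naphthalene unit hangs on the ring's far side.

A: At the start C12 of case B stands on the side of O9, and at the end C11 does. C13-C8 of case B turns as well on the way.

B: Last comes `c1c(C)ncn1-c1c(OC)cc(/C=C2\CCCN3C2=NO[C@]3([CH2:17][N:14]([CH3:18])[C:15](C)=[O:16])c2ccc(F)cc2)cc1`, case C. C15 belongs to an acetyl group on N14, and N14 also holds the methyl group C18 and the methylene C17. C17 leads to a ring carbon bearing a fluorophenyl group, an oxygen and a nitrogen. That carbon sits in a five-membered ring fused to a six-membered ring, and from the six-membered ring an alkene reaches a benzene ring with a methoxy group and a methylimidazole.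

A: C17 and C18 of case C trade places: C17 is on the side of O16 at the start, C18 at the end.

B: In each the step is a turn around the bond from carbon to nitrogen in a tertiary amide.

A: And the bond itself? C2-N4 of case A is 1.36 Å at the start, 1.43 Å at the saddle and 1.36 Å at the end. C8-N10 of case B reads 1.44 Å in the transition state, against 1.36 Å at the start and 1.37 Å at the end.

B: The potential was fitted to ωB97M-V in def2-TZVPD.

A: C15-N14 of case C moves from 1.36 Å through 1.44 Å at the transition state to 1.37 Å.

B: The molecules differ in more than the groups next to the axis.

A: How do the barriers rank?

B: Counting starts at the first minimum, in gas-phase electronic energy.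

A: The first amide takes a climb of 19.2 kcal/mol to the saddle point for case A.

B: One starting conformer of each molecule was followed.

A: The other two take a barrier of 11.8 kcal/mol for case B and a climb of 24.5 kcal/mol to the saddle point for case C.

B: Each molecule has a single located saddle point here, and more may exist.

A: Where do the ends lie?

B: The step of case A ends 2.1 kcal/mol above its start. The end of case B lies at 0.5 kcal/mol against the start, which counts as level. The end of case C lies 4.1 kcal/mol above the start.

A: From the lowest barrier to the highest the order is case B, case A, case C.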